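The acetoxy member is drawn as `[cH:3]1[cH:4][cH:8][n:11][n:7][cH:5]1.CC(=O)O[CH:10]=[CH2:9]>>CC(=O)O[C@H:10]1[C@@H:5]2[CH:3]=[CH:4][C@@H:8]([N:11]=[N:7]2)[CH2:9]1`, and the benzyl member as `[cH:3]1[cH:4][cH:8][n:11][n:7][cH:5]1.c1ccc(C[CH:10]=[CH2:9])cc1>>c1ccc(C[C@@H:10]2[C@H:5]3[CH:3]=[CH:4][C@H:8]([N:11]=[N:7]3)[CH2:9]2)cc1`. Taken from left to right as drawn, each of the two reactions is a Diels-Alder reaction of an azine with an alkene or allene.

Both reactions have the same partner on the left-hand side: pyridazine, `[cH:3]1[cH:4][cH:8][n:11][n:7][cH:5]1`, a six-membered ring of four carbon atoms and two adjacent nitrogen atoms. Its ring atoms run C3, C4, C8, N11, N7, C5 and back to C3. The other partner on the left-hand side is in each case an alkene, with C9 as its unsubstituted end and C10 as its substituted end. The right-hand side of each reaction is a single bicyclic molecule, with C5 and C8 as bridgeheads joined through C3 and C4, through N7 and N11, and through C10 and C9. Two bonds form, C8-C9 and C5-C10, and neither member has a bond that breaks outright. C9-C10 drops to a single bond, and so do C4-C8, C3-C5, C8-N11 and N7-C5. C3-C4 rises to a double bond, and N11-N7 rises to a double bond. The one group that is changed is the substituent on C10: an acetoxy group, bound through its oxygen atom, in the acetoxy member, and a benzyl group, bound through its methylene carbon, in the benzyl member. On the left-hand side this group sits on C10 as a carbon of the alkene double bond, on an atom whose bonds change. On the right-hand side it sits on C10 as a ring carbon bonded to C5 and C9.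

What is compared throughout is the electronic reaction energy in the gas phase; right-hand side less left-hand side, taken between the separate, relaxed molecules of the two sides: that is either member's reaction energy; which member has the lower, that is the more negative, reaction energy is said only for differences above 1.0 kcal/mol; reactants and products keep the structures optimised at B3LYP-D3(BJ)/def2-SVP, at whichever level their energy is computed. At B3LYP-D3(BJ)/def2-SVP the reaction energy of the acetoxy member is -9.0 kcal/mol and that of the benzyl member -10.7 kcal/mol; the difference comes to 1.7 kcal/mol, and the lower value belongs to the benzyl member. At ωB97M-V/def2-TZVP the acetoxy member shows a reaction energy of -13.7 kcal/mol, the benzyl member one of -14.3 kcal/mol, 0.6 kcal/mol from each other: no lower member is named. Subtracting the acetoxy member's reaction energy from the benzyl member's gives the energy of a formal exchange: the benzyl member's reaction forwards, the acetoxy member's backwards. The shifts from B3LYP-D3(BJ)/def2-SVP to ωB97M-V/def2-TZVP are -4.7 kcal/mol (the acetoxy member) and -3.6 kcal/mol (the benzyl member); the difference was -1.7 kcal/mol and becomes -0.6 kcal/mol: a change of 1.1 kcal/mol. From 277 reactions of this class 319 pairs were formed and counted: a pair's difference changes by a median of 0.6 kcal/mol, against 3.7 kcal/mol for a reaction energy alone, both as sizes; in eight pairs out of ten the change is 1.2 kcal/mol or less; a lower member can be named at B3LYP-D3(BJ)/def2-SVP in 233 pairs: at ωB97M-V/def2-TZVP the same member is lower in 198, the other in 1, and the call is too close in 34; this pair was itself counted for the class. For a pair of the class that was not counted, take the difference at ωB97M-V/def2-TZVP to be its value at B3LYP-D3(BJ)/def2-SVP: within 1.2 kcal/mol of that value eight times out of ten; the ranking is kept in 198 of 233 ranked pairs; one reaction energy alone shifts by 3.7 kcal/mol in the median, at least double the 0.6 kcal/mol of a difference; the 1.2 kcal/mol reflects how the differences scatter, not how accurate either level is. For this pair the rule is off by 1.1 kcal/mol, a miss within the 1.2 kcal/mol that covers eight pairs in ten; the benzyl member lies lower at B3LYP-D3(BJ)/def2-SVP, while at ωB97M-V/def2-TZVP no lower member can be named.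

How often such an estimate holds was counted on some computed cases of the class; for further cases it may hold less often.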